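`C[N:2]=[N+:5]=[N-:4].COB(OC)[C:6]#[CH:1]`

Notes to self on the five-membered ring of reacting atoms at the saddle point: N2, N5, N4, C6, C1. The whole step is `C[N:2]=[N+:5]=[N-:4].COB(OC)[C:6]#[CH:1]>>COB(OC)[c:6]1[n:4][n:5][n:2](C)[cH:1]1`.

The azide `C[N:2]=[N+:5]=[N-:4]` carries its methyl group on N2, with N5 in the middle bearing the formal positive charge and N4 at the end bearing the negative one. The alkyne `COB(OC)[C:6]#[CH:1]` has the boron with its two methoxy groups on C6 and a hydrogen on C1. In the product `COB(OC)[c:6]1[n:4][n:5][n:2](C)[cH:1]1` the methyl-bearing N2 is joined to C1 and the terminal N4 is joined to the boron-bearing C6. So two bonds form: N2-C1 forms and N4-C6 forms. No bond breaks. C1-C6, drawn triple in the alkyne, stays behind as a ring bond of the triazole.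

The saddle point and the minima on both sides of it were optimised at B3LYP-D3(BJ)/def2-SVP in the gas phase. All other levels below are single points on those structures.

Questions I want answered. How high is the climb at the level of the geometries? What does each of the other levels give for that same climb? How much energy is released, level by level?

Convention before any energy: barriers are counted from the complex of the two partners; unless something else is named they are given in electronic energy, in the gas phase, at B3LYP-D3(BJ)/def2-SVP.

At the geometries' own level the calculation gives a barrier of 18.2 kcal/mol in electronic energy above the complex of the two partners at B3LYP-D3(BJ)/def2-SVP in the gas phase. The other end of the path comes with a reaction energy of -66.0 kcal/mol in electronic energy between the minima at the two ends of the path at B3LYP-D3(BJ)/def2-SVP in the gas phase.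

Same name, other basis set: set against B3LYP-D3(BJ)/def2-SVP, B3LYP-D3(BJ)/def2-TZVP//B3LYP-D3(BJ)/def2-SVP raises the barrier, counted from the complex of the two partners, by 1.9 kcal/mol, both in electronic energy in the gas phase. The computed result there is a barrier of 20.2 kcal/mol in electronic energy above the complex of the two partners at B3LYP-D3(BJ)/def2-TZVP//B3LYP-D3(BJ)/def2-SVP in the gas phase, along with a reaction energy of -60.2 kcal/mol in electronic energy between the minima at the two ends of the path at B3LYP-D3(BJ)/def2-TZVP//B3LYP-D3(BJ)/def2-SVP in the gas phase.

Next, the level that keeps the basis set of the geometries: set against B3LYP-D3(BJ)/def2-SVP, PBE0-D3(BJ)/def2-SVP//B3LYP-D3(BJ)/def2-SVP lowers the barrier, counted from the complex of the two partners, by 1.1 kcal/mol, both in electronic energy in the gas phase. That corresponds to a barrier of 17.1 kcal/mol in electronic energy above the complex of the two partners at PBE0-D3(BJ)/def2-SVP//B3LYP-D3(BJ)/def2-SVP in the gas phase. For the product side I note a reaction energy of -76.3 kcal/mol in electronic energy between the minima at the two ends of the path at PBE0-D3(BJ)/def2-SVP//B3LYP-D3(BJ)/def2-SVP in the gas phase.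

Then the two entries that share a name and differ in basis set. For one of them, set against B3LYP-D3(BJ)/def2-SVP, M06-2X/6-311+G(d,p)//B3LYP-D3(BJ)/def2-SVP raises the barrier, counted from the complex of the two partners, by 4.5 kcal/mol, both in electronic energy in the gas phase. Its single points yield a barrier of 22.7 kcal/mol in electronic energy above the complex of the two partners at M06-2X/6-311+G(d,p)//B3LYP-D3(BJ)/def2-SVP in the gas phase and a reaction energy of -67.5 kcal/mol in electronic energy between the minima at the two ends of the path at M06-2X/6-311+G(d,p)//B3LYP-D3(BJ)/def2-SVP in the gas phase. For its sibling, set against B3LYP-D3(BJ)/def2-SVP, M06-2X/def2-TZVP//B3LYP-D3(BJ)/def2-SVP raises the barrier, counted from the complex of the two partners, by 5.9 kcal/mol, both in electronic energy in the gas phase. Here the single points come out as a barrier of 24.2 kcal/mol in electronic energy above the complex of the two partners at M06-2X/def2-TZVP//B3LYP-D3(BJ)/def2-SVP in the gas phase and a reaction energy of -65.7 kcal/mol in electronic energy between the minima at the two ends of the path at M06-2X/def2-TZVP//B3LYP-D3(BJ)/def2-SVP in the gas phase.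

One level remains: set against B3LYP-D3(BJ)/def2-SVP, ωB97M-V/def2-TZVP//B3LYP-D3(BJ)/def2-SVP raises the barrier, counted from the complex of the two partners, by 3.9 kcal/mol, both in electronic energy in the gas phase. The climb is a barrier of 22.1 kcal/mol in electronic energy above the complex of the two partners at ωB97M-V/def2-TZVP//B3LYP-D3(BJ)/def2-SVP in the gas phase. The path's two ends are separated by a reaction energy of -67.9 kcal/mol in electronic energy between the minima at the two ends of the path at ωB97M-V/def2-TZVP//B3LYP-D3(BJ)/def2-SVP in the gas phase.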